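Read the two partners as drawn. In the azide `Fc1cccc([N:9]=[N+:7]=[N-:2])c1` the chain of three nitrogens runs N9, N7, N2: N9 carries the aryl ring, with the fluorine meta to it, and N2 is the bare terminal nitrogen. In the ketone `C=CC(=O)[CH:5]=[CH2:3]` a carbonyl group sits between two vinyl groups. One of them reacts: C5 is its inner carbon, bonded to the carbonyl carbon, and C3 is its methylene end. The other vinyl group stays as drawn in both products.

The azide can add across C5-C3 in two ways, and each way closes a ring of three nitrogens and two carbons. On the substituted carbon at substituted nitrogen path, drawn as `Fc1cccc([N:9]=[N+:7]=[N-:2])c1.C=CC(=O)[CH:5]=[CH2:3]>>C=CC(=O)[C@@H:5]1[N:9](c2cccc(F)c2)[N:7]=[N:2][CH2:3]1`, N9-C5 and N2-C3 form, giving `C=CC(=O)[C@H]1CN=NN1c1cccc(F)c1`. On the substituted carbon at terminal nitrogen path, drawn as `Fc1cccc([N:9]=[N+:7]=[N-:2])c1.C=CC(=O)[CH:5]=[CH2:3]>>C=CC(=O)[C@H:5]1[N:2]=[N:7][N:9](c2cccc(F)c2)[CH2:3]1`, N9-C3 and N2-C5 form, giving `C=CC(=O)[C@@H:5]1[CH2:3][N:9](c2cccc(F)c2)[N:7]=[N:2]1`. C5-C3 drops to a single bond in both products, and N9-N7 drops to a single bond as well.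

The forecaster reasoned that the filled orbital of the azide would pair with the empty orbital of the reacting double bond. It reasoned that the empty orbital would lean toward C3 and, mistakenly, that the filled orbital would lean toward N2; in an azide the filled orbital leans toward the substituted nitrogen, here N9. The forecaster thought that N9 would bond readily to the carbonyl-bearing carbon C5. On its mistaken picture of the filled orbital, the forecaster judged that N2 on C3 and N9 on C5 would be the best match. On that same picture, the other pairing would work against the orbitals at both forming bonds. The forecaster expected that the substituted carbon at substituted nitrogen path would have the lower barrier.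

Unless something else is named, barriers are counted from the separated molecules and given in electronic energy, in the gas phase, at ωB97M-V/def2-TZVP//B3LYP-D3(BJ)/def2-SVP. The blind forecast that the substituted carbon at substituted nitrogen path would have the lower barrier does not hold: the barrier in electronic energy above the separated molecules at ωB97M-V/def2-TZVP//B3LYP-D3(BJ)/def2-SVP in the gas phase on the substituted carbon at substituted nitrogen path, 15.9 kcal/mol, and that on the substituted carbon at terminal nitrogen path, 15.0 kcal/mol, are about the same.

Both transition states have the carbonyl group s-cis to the reacting double bond, with the reacting atoms in a ring of five atoms. Now the forming bonds, path by path. Bond orders will help to say how far each bond has come, and here bond orders are Wiberg bond orders in the IAO basis, at B3LYP-D3(BJ)/def2-SVP. Start with the route that joins N9 to C5. N9-C5 at the transition state of the substituted carbon at substituted nitrogen path, 2.24 Å, is longer than N2-C3, 1.95 Å. Read in bond orders, N2-C3 is further along than N9-C5 at the transition state of the substituted carbon at substituted nitrogen path. Now the route that joins N9 to C3. N2-C5 at the transition state of the substituted carbon at terminal nitrogen path, 2.25 Å, is longer than N9-C3, 2.05 Å.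

Back to the two barriers: the barrier in electronic energy above the separated molecules at ωB97M-V/def2-TZVP//B3LYP-D3(BJ)/def2-SVP in the gas phase of the substituted carbon at terminal nitrogen path and that of the substituted carbon at substituted nitrogen path lie 0.9 kcal/mol apart, which counts as about the same. The substituted carbon at terminal nitrogen path and the substituted carbon at substituted nitrogen path lie too close to name a winner.

How far have the forming bonds come at each saddle point? The mean share of their change in bond order that the two forming bonds have made at the transition state of the substituted carbon at substituted nitrogen path, 38%, and that at the transition state of the substituted carbon at terminal nitrogen path, 35%, are about the same. And how evenly do the two bonds form? The synchronicity at the transition state of the substituted carbon at terminal nitrogen path, 0.88, is larger than that at the transition state of the substituted carbon at substituted nitrogen path, 0.76. As for the position along the reaction coordinate, the transition state is early in both paths. Turning to the two products, the reaction energy in electronic energy between the separate, relaxed molecules of the two sides at ωB97M-V/def2-TZVP//B3LYP-D3(BJ)/def2-SVP in the gas phase on the substituted carbon at substituted nitrogen path, -30.8 kcal/mol, and that on the substituted carbon at terminal nitrogen path, -31.0 kcal/mol, are about the same. A second look at the barriers comes from the level used for the geometries: the barrier in electronic energy above the separated molecules at B3LYP-D3(BJ)/def2-SVP in the gas phase on the substituted carbon at substituted nitrogen path, 9.7 kcal/mol, and that on the substituted carbon at terminal nitrogen path, 9.2 kcal/mol, are about the same.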